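`CC/[CH:7]=[N+:9](/C)[O-:4].C[C:3]#[C:1]CO>>CC[C@H:7]1[N:9](C)[O:4][C:3](C)=[C:1]1CO`

`CC/[CH:7]=[N+:9](/C)[O-:4].C[C:3]#[C:1]C(F)(F)F>>CC[C@@H:7]1[N:9](C)[O:4][C:3](C)=[C:1]1C(F)(F)F`

The two reactions drawn here belong to one class: read from left to right, each is a 1,3-dipolar cycloaddition of a nitrone to an alkyne.

In both reactions the nitrone is the same molecule: C7 carries an ethyl group and a hydrogen, N9 carries a methyl group and O4, and the drawn charges are plus on N9 and minus on O4. Both alkynes also share a methyl group on C3, at one end of the triple bond C1-C3. Two bonds form, C7-C1 and O4-C3, and no bond breaks as drawn. C7-N9 drops to a single bond. C1-C3, triple in the alkyne, is a double bond in the product. The nitrogen-oxygen link is drawn single on both sides.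

The one changed group stands on C1, an atom that gains a bond. The hydroxymethyl member has a methylene carbon carrying a hydroxyl group there, and the trifluoromethyl member has a carbon carrying three fluorines. Each product is a neutral five-membered ring of C7, N9, O4, C3 and C1, with the changed group still on C1.

The geometries come from B3LYP-D3(BJ)/def2-SVP for both levels; the kind of energy and the medium stay the same throughout: electronic energy, in the gas phase; gaps of 1.0 kcal/mol or less are left uncalled; both members' barriers are counted from the separated molecules.

At B3LYP-D3(BJ)/def2-SVP one finds a barrier of 9.3 kcal/mol for the hydroxymethyl member and of 3.2 kcal/mol for the trifluoromethyl member; the gap is 6.1 kcal/mol, and the lower barrier is the trifluoromethyl member's.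

At ωB97M-V/def2-TZVP, the hydroxymethyl member has a barrier of 13.9 kcal/mol and the trifluoromethyl member one of 8.1 kcal/mol, a gap of 5.8 kcal/mol with the trifluoromethyl member as the lower.

From B3LYP-D3(BJ)/def2-SVP to ωB97M-V/def2-TZVP the hydroxymethyl member's barrier moves by +4.6 kcal/mol and the trifluoromethyl member's by +4.9 kcal/mol; the trifluoromethyl member's barrier less the hydroxymethyl member's makes a gap of -6.1 kcal/mol before the change and of -5.8 kcal/mol after, a move of 0.3 kcal/mol.

Over 326 counted pairs, made of 329 reactions of this class, a single barrier moves by a median of 4.8 kcal/mol, the gap of a pair by a median of 0.5 kcal/mol, signs left aside; eight of ten gaps stay within 0.9 kcal/mol; among the 221 pairs with a called gap at B3LYP-D3(BJ)/def2-SVP the order is the same at ωB97M-V/def2-TZVP for 181, the other way round for 1 and too close to call for 39; this pair is one of those counted.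

Where a further pair of the class comes in, take the gap at B3LYP-D3(BJ)/def2-SVP as the estimate of the gap at ωB97M-V/def2-TZVP, usually to within 0.9 kcal/mol; against a gap's 0.5 kcal/mol, a barrier's own median move is 4.8 kcal/mol: twice as much or more; how true either level is lies outside these numbers.

The gap of this pair moves by 0.3 kcal/mol, which lies within the 0.9 kcal/mol that covers eight cases of ten; the trifluoromethyl member has the lower barrier at B3LYP-D3(BJ)/def2-SVP and at ωB97M-V/def2-TZVP alike: the order holds.

How often such an estimate holds was counted on some computed cases of the class; for further cases it may hold less often.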